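In `Fc1ccccc1[C:3]#[N+:4][S-:6]`, an ortho-fluorophenyl group sits on C3: the ring carbon bonded to C3 stands next to the ring carbon that bears the fluorine. C3 is joined by a triple bond to N4, and N4 is bonded to S6, the end atom of this short chain. As drawn, N4 carries a formal positive charge and S6 a formal negative charge. The aryl ring is the only substituent on the chain. In `CC(=O)[C:8]#[CH:2]`, the two ends of the triple bond C2-C8 differ: C8 bears an acetyl group, attached through its carbonyl carbon, and C2 bears a hydrogen atom. The overall change is written as `Fc1ccccc1[C:3]#[N+:4][S-:6].CC(=O)[C:8]#[CH:2]>>CC(=O)[c:8]1[s:6][n:4][c:3](-c2ccccc2F)[cH:2]1`. The two molecules are joined at both ends of their reacting units. The new bond C3-C2 forms between the aryl-bearing carbon of one partner and the hydrogen-bearing carbon of the other, and the new bond S6-C8 forms between the sulfur end and the acetyl-bearing carbon. C3-N4 and C2-C8, each drawn as a triple bond in the reactants, drop to double bonds when the new ring is written with alternating bonds. No atom leaves, and the product contains every atom of both reactants.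

The product, `CC(=O)c1cc(-c2ccccc2F)ns1`, is an isothiazole, a five-membered ring of one sulfur, one nitrogen and three carbons, and it is drawn without formal charges. In `CC(=O)[c:8]1[s:6][n:4][c:3](-c2ccccc2F)[cH:2]1`, the ring runs from S6 to N4, C3, C2 and C8, and back to S6. The acetyl group stays on C8, now next to S6. The ortho-fluorophenyl group stays on C3, now next to N4 and C2. The hydrogen stays on C2, which lies between C3 and C8.

A card of this reaction's class is counted over 41 reactions that we have computed ourselves, each with a path that joins its two ends; each is, as drawn, a 1,3-dipolar cycloaddition of a nitrile sulfide to an alkyne; all of them are computed here along the path that bonds the substituted carbon of the alkyne to the sulfur end of the dipole, and pair a nitrile sulfide with a terminal alkyne. Energies are electronic energies at ωB97M-V/def2-TZVP//B3LYP-D3(BJ)/def2-SVP in the gas phase; a barrier counts from the separated molecules. The card's median barrier is 8.4 kcal/mol, and eight of ten of its barriers lie between 5.6 kcal/mol and 11.5 kcal/mol. As an estimate for a member left out, the median of the others has a mean absolute error of 1.9 kcal/mol; for 44% of the members it lies within two kcal/mol. For this reaction the estimate, the median of the other members, is 8.5 kcal/mol. The calculation gives a barrier of 7.6 kcal/mol. That lies inside the span of the card's middle eight tenths. The estimate missed by 0.9 kcal/mol, too high; that is smaller than the card's mean error of 1.9 kcal/mol. At the saddle point, for C3-C2 eight of ten of the card's reactions have 2.16 Å to 2.36 Å, the card estimates 2.24 Å, and the calculation gives 2.23 Å; for S6-C8 eight of ten of the card's reactions have 2.71 Å to 3.32 Å, the card estimates 2.84 Å, and the calculation gives 2.85 Å. As judged by how far its bonds have changed, the saddle point is early.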